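Two bonds have to break in `C[C:3]1=[C:1](c2ncco2)[CH2:5][C:8](=[O:2])[CH2:9]1>>C[C:3]([C:1](c1ncco1)=[CH2:5])=[CH2:9].[C-:8]#[O+:2]`: C5-C8 and C9-C8, the two ring bonds at the carbonyl carbon. No bond forms between atoms that were apart in the reactant, and every other change is a change of order between atoms already joined. The reactant is a ring of five carbons, running C1, C5, C8, C9, C3 and back to C1, and C1-C3 is its double bond. C3 bears a methyl group. C1 bears an oxazole ring, attached through the ring carbon that lies between nitrogen and oxygen. C8 carries O2 as a ketone, and C5 and C9 are methylene groups, each with C8 as one neighbour and an alkene carbon as the other. The two bonds to be broken differ as drawn: C5 is attached to the oxazole-bearing C1, and C9 to the methyl-bearing C3.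

With C5-C8 and C9-C8 broken, C8 keeps O2 as its one partner, and the pair leaves as carbon monoxide, drawn with a triple bond, a negative formal charge on C8 and a positive one on O2. The ring is gone, and the remaining carbons form an open chain, C5, C1, C3, C9. In this chain C5-C1 rises to a double bond, C3-C9 rises to a double bond, and C1-C3 drops to a single bond. The product is a diene with two methylene ends, the oxazole ring on C1 and the methyl group on C3. The bookkeeping balances as drawn: three bonding pairs are given up, those of C5-C8 and C9-C8 and the extra pair of C1-C3, and three are taken up, the extra pairs of C5-C1 and C3-C9 and one in C8-O2. The oxazole ring and the methyl group keep all their bonds as drawn. One molecule becomes two. How high is the barrier to this loss of carbon monoxide?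

Energies are electronic, at B3LYP-D3(BJ)/def2-SVP; the barrier is counted from the minimum at the reactant end of the path; each number in a solvent rests on single points at the gas-phase geometries and is set against the gas phase; 0.5 kcal/mol or less counts as about the same. The calculation gives this ring opening a barrier of 56.8 kcal/mol in the gas phase. For acetonitrile, the conductor-like model raises the barrier by 2.5 kcal/mol; SMD raises it by 4.3 kcal/mol. For toluene, the conductor-like model raises the barrier by 1.4 kcal/mol; SMD raises it by 3.4 kcal/mol. Of the two solvents in the conductor-like model, acetonitrile gives the higher barrier, by 1.1 kcal/mol. By charge is meant the IAO charge. The labelled atoms are the ring atoms C1, C3, C5, C8 and C9 and the carbonyl oxygen O2; at them C5-C8 and C9-C8 break, C5-C1 and C3-C9 rise to double bonds, C8-O2 goes from a double to a triple bond as drawn, and C1-C3 drops to a single bond. Signs aside, the labelled atoms bear 0.43 e less charge at the transition state than at the reactant end of the path. Take 100 steps computed alike whose labelled atoms bear over 0.10 e less charge, signs aside, at the transition state: acetonitrile in the conductor-like model lowers the barrier in 31 of them, leaves it about the same in 38 and raises it in 31; this step is among the 31 with the higher barrier; in SMD acetonitrile raises this step's barrier.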